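`C=C[N:3]=[N+:4]=[N-:6].C/[CH:1]=[CH:5]/C1CCCC1`

Trust nothing yet. Begin with the ring of five atoms in which the bonds change: N3, N4, N6, C5 and C1. Three of them are nitrogens in a row, and two are the carbons of an alkene. The drawing is the place to start, and every claim about it can be checked by eye: `C=C[N:3]=[N+:4]=[N-:6].C/[CH:1]=[CH:5]/C1CCCC1>>C=C[N:3]1[N:4]=[N:6][C@H:5](C2CCCC2)[C@H:1]1C`. The step drawn here, read from left to right, is a 1,3-dipolar cycloaddition of an azide to an alkene.

Read the left side atom by atom. N3 carries a vinyl group and is joined to N4 by a double bond. N4 bears the formal positive charge, and N6, at the other end of the chain, bears the formal negative charge. C1 carries a methyl group. C5 carries a cyclopentyl ring. C1 and C5 are joined by a double bond. Now the right side. N3 is bonded to C1, and N6 to C5, so a new ring closes: two bonds form, N3-C1 and N6-C5. N3-N4 drops to a single bond, and C1-C5 drops to a single bond. The vinyl group, the methyl group and the cyclopentyl ring stand on the same atoms on both sides of the arrow. C1 and C5 each carry one hydrogen on either side.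

A sceptic asks for the terms of any number. The level is B3LYP-D3(BJ)/def2-SVP in the gas phase, the energies are given in electronic energy and a barrier is counted from the complex of the two partners, unless something else is named. By bond order is meant the Wiberg bond order in the IAO basis.

Take the atoms N3 and C1, and N6 and C5. What separates each pair at a point on the climb? 26% into the stretch of the path in which the bonds change, the electronic energy at B3LYP-D3(BJ)/def2-SVP in the gas phase stands at 17.2 kcal/mol above the complex of the two partners; N3-C1 is 2.35 Å long (bond order 0.15), N6-C5 is 2.35 Å long (0.18).

Where does the transition state lie? The transition state comes at 43% of the stretch of the path in which the bonds change. Is that early or late? Early or late is judged here by the bond orders: on average the two forming bonds have come 33% of their way at the transition state (early under 40%, late over 60%), which makes it early; the place on the way, in per cent of the stretch, is a second measure.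

A claim of height needs a figure. How high is this saddle point? The calculation finds a barrier of 19.3 kcal/mol at B3LYP-D3(BJ)/def2-SVP in the gas phase, in electronic energy, above the complex of the two partners. Beside it stands a barrier of 24.9 kcal/mol at ωB97M-V/def2-TZVP//B3LYP-D3(BJ)/def2-SVP in the gas phase, in electronic energy, above the complex of the two partners.

Now N3-C1 and N6-C5 again: what do they measure on the descent? 99% into the stretch of the path in which the bonds change, the electronic energy at B3LYP-D3(BJ)/def2-SVP in the gas phase stands at 14.1 kcal/mol below the complex of the two partners; N3-C1 is 1.59 Å long (bond order 0.89), N6-C5 is 1.55 Å long (0.94). From the point at 99% of that stretch the energy has 9.7 kcal/mol yet to fall to the minimum at the product end of the path. The calculation gives a -23.8 kcal/mol reaction energy at B3LYP-D3(BJ)/def2-SVP in the gas phase, in electronic energy, between the minima at the two ends of the path.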